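Start with what is drawn, and trust only that. In `C1CC1[C:5]([CH:8]=[C:1]=[O:10])=[O:4]` C5 bears a cyclopropyl group and the oxygen O4, and its neighbour C8 is joined to the ketene carbon C1, which bears O10. In `C[C:2](C(F)(F)F)=[O:6]` C2 bears a methyl group, a trifluoromethyl group and the oxygen O6. The whole step is `C1CC1[C:5]([CH:8]=[C:1]=[O:10])=[O:4].C[C:2](C(F)(F)F)=[O:6]>>C[C@:2]1(C(F)(F)F)[O:4][C:5](C2CC2)=[CH:8][C:1](=[O:10])[O:6]1`. The step drawn here, read from left to right, is a [4+2] cycloaddition of an alpha-oxoketene with a carbonyl compound to a 1,3-dioxin-4-one.

Which bonds must change? Two bonds form, O4-C2 and C1-O6. As drawn, C5-C8 rises to a double bond, while O4-C5, C8-C1 and C2-O6 each drop to a single bond.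

What do the structures alone promise? The forecaster judged C1 to be the most electrophilic site of the system. It reasoned that a lone pair on O6 should reach toward C1 first. The forecaster thought that negative charge would spread over O10, C8 and O4 while positive charge would build at C2. It argued that the trifluoromethyl group would make that charge poorly tolerated, and that O4 would close onto C2 soon after. C1-O6 would then change earlier than O4-C2. The forecaster pictured one transition state with a path in two stages, attack of O6 on C1 and then closure at C2. The transition state should be central. The forecaster reasoned that the trifluoromethyl group would make C2 a good acceptor, and it guessed a barrier from that.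

Each of these claims can now be put to the test. What follows is electronic energy at B3LYP-D3(BJ)/def2-SVP in the gas phase wherever nothing else is named, with each barrier counted from the complex of the two partners. Bond orders are Wiberg bond orders in the IAO basis and charges are IAO charges.

How long are O4-C2 and C1-O6 on the way up? 25% into the stretch of the path in which the bonds change, the electronic energy at B3LYP-D3(BJ)/def2-SVP in the gas phase stands at 3.7 kcal/mol above the complex of the two partners; O4-C2 is 2.18 Å long (bond order 0.14), C1-O6 is 2.28 Å long (0.10).

Where does the transition state lie? The transition state lies at 44% of the stretch of the path in which the bonds change. The blind forecast that the transition state would be central does not hold: the two forming bonds have made 24% of their change in bond order at the transition state, on average: by that measure (under 40% early, over 60% late) it is early; where it lies on the way, in per cent of the stretch, is another measure.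

And the sequence of O4-C2 and C1-O6? The blind forecast that C1-O6 would change before O4-C2 along the path does not hold: along the path O4-C2 and C1-O6 change together. At the transition state, O4-C2 and C1-O6 are about equally far along.

What shape has the whole path? The blind forecast that the path would run in two stages does not hold: the path has a single stage.

How high is the saddle point itself? The calculation returns a barrier in electronic energy above the complex of the two partners at ωB97M-V/def2-TZVP//B3LYP-D3(BJ)/def2-SVP in the gas phase that comes to 8.2 kcal/mol. The path's own figure is a barrier in electronic energy above the complex of the two partners at B3LYP-D3(BJ)/def2-SVP in the gas phase that comes to 4.6 kcal/mol. The blind forecast of 13.0 kcal/mol for the barrier in electronic energy above the complex of the two partners at B3LYP-D3(BJ)/def2-SVP in the gas phase was 8.4 kcal/mol too high.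

What has become of O4-C2 and C1-O6 beyond the transition state? 77% into the stretch of the path in which the bonds change, the electronic energy at B3LYP-D3(BJ)/def2-SVP in the gas phase stands at 4.2 kcal/mol below the complex of the two partners; O4-C2 is 1.69 Å long (bond order 0.64), C1-O6 is 1.68 Å long (0.61).

The point at 77% of that stretch is not the path's end: its energy stands 18.8 kcal/mol above the minimum at the product end of the path. The step has a reaction energy in electronic energy between the minima at the two ends of the path at B3LYP-D3(BJ)/def2-SVP in the gas phase that comes to -23.0 kcal/mol.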